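How do I read this bridged molecule as it gives off dinitrogen, and how high is the barrier for that step?

Look at what the drawing places on the reacting atoms: `COC(=O)[C@:4]12[C@@](C)(OC)C[C@H:3]([CH:1]=[N:9]1)[N:2]=[N:8]2>>COC(=O)[C:4]1=[N:9][CH:1]=[CH:3]C[C@]1(C)OC.[N:2]#[N:8]`. As drawn, from left to right, this step is a retro-Diels-Alder loss of dinitrogen from the bridged adduct of an azine and an alkene or allene.

C4 is a bridgehead with no hydrogen. It bears the ester group through the carbonyl carbon, and it is bonded to N8, to N9 and to a ring carbon that carries a methyl group and a methoxy group. The other bridgehead, C3, bears one hydrogen and is bonded to N2, to C1 and to a methylene carbon, and that methylene carbon leads on to the carbon with the methyl and methoxy groups. Three bridges of two atoms each link C4 and C3: N8 double-bonded to N2, N9 double-bonded to C1, and the two saturated carbons. C1 bears one hydrogen.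

Now the changes. C4-N8 breaks and N2-C3 breaks, which sets the N2 and N8 pair free as dinitrogen, and N8-N2 rises to a triple bond. C4-N9 rises to a double bond, C3-C1 rises to a double bond, and C1-N9 drops to a single bond. The organic product has one six-membered ring, in which C4 bears the ester group and two ring neighbours, and C3 bears a hydrogen, C1 and the methylene carbon.

B3LYP-D3(BJ)/def2-SVP, gas phase, for energies, geometries and harmonic frequencies alike; in this class one molecule passes through the saddle point, and both barriers count from the reactant at its lowest located minimum. A barrier with zero-point energy is the electronic barrier plus the change in the energy that vibrations retain at absolute zero. This step has an electronic barrier of 6.0 kcal/mol; with zero-point energy it stands at 4.2 kcal/mol: a correction of -1.8 kcal/mol. The median of the corrections over 562 counted steps of this class is -1.9 kcal/mol; between -2.0 kcal/mol and -1.7 kcal/mol lie four of five; the step told here lies inside that range. On a further step of the class take 1.9 kcal/mol off the electronic barrier and keep a margin of 0.2 kcal/mol: that held in at least four of five counted steps. Checked on this step itself: 4.1 kcal/mol from the rule, 4.2 kcal/mol from the calculation, a distance of 0.1 kcal/mol, inside the margin.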